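The forecaster thought first of a ring closure. In `C/[C:1](N)=[C:4](/O)[C:6](N)=[O:2]` the carbonyl oxygen O2 stands at one end of a four-atom chain that runs through C6 and C4 to C1, and C1 bears a methyl group and an amino group. In the product `C[C:1]1(N)[O:2][C:6](N)=[C:4]1O` the chain has become a ring of four atoms. The drawn structures show what has to happen: C1-O2 forms, C4-C1 drops to a single bond, C4-C6 rises to a double bond, and C6-O2 drops to a single bond.

The forecaster reasoned that the open chain is a comfortable place to start from. It reasoned that the amino group on C1 pushes electron density through C4 into the carbonyl group, and that the second amino group on C6 delocalizes that carbonyl group further. The chain would have to twist to let O2 reach C1, and the forecaster expected this twist to cost the conjugation of the starting material. A high barrier was expected on those grounds. The forecaster judged that the product would lie well above the starting material. It inferred that the transition state should therefore look like the product. The new carbon-oxygen bond was expected to be on its way there yet still longer than a normal single bond.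

Geometry comes before energy. At the saddle point the reacting atoms form a ring of four atoms, and the calculation gives a C1-O2 distance of 1.91 Å at the transition state; the closed ring shows a C1-O2 distance of 1.56 Å at the product end of the path. For the electronic description, charges are IAO charges and bond orders are Wiberg bond orders in the IAO basis, at B3LYP-D3(BJ)/def2-SVP. On that footing the calculation gives a bond order of 0.44 for C1-O2 at the transition state, and C1-O2 has covered 57% of the way to its product bond order. The other three bonds of the ring can be read at the same point: the calculation finds a bond order of 0.98 for C4-C1, a bond order of 1.47 for C4-C6 and a bond order of 1.20 for C6-O2. As for the course of these changes, along the path the bonds change in one stage. The charges at the two ends of the new bond are also available. The calculation puts C1 with a charge of 0.15 e at the reactant end of the path and C1 with a charge of 0.30 e at the transition state. For the oxygen it gives O2 with a charge of -0.52 e at the reactant end of the path and O2 with a charge of -0.54 e at the transition state.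

The question of height needs a convention: unless something else is named, an energy here is an electronic energy at ωB97M-V/def2-TZVP on geometries from B3LYP-D3(BJ)/def2-SVP in the gas phase, and a barrier is counted from the minimum at the reactant end of the path. The calculation then gives a 47.8 kcal/mol barrier in electronic energy above the minimum at the reactant end of the path at ωB97M-V/def2-TZVP//B3LYP-D3(BJ)/def2-SVP in the gas phase. Across the whole step it gives a reaction energy of 42.4 kcal/mol in electronic energy between the minima at the two ends of the path at ωB97M-V/def2-TZVP//B3LYP-D3(BJ)/def2-SVP in the gas phase. How the choice of functional bears on the height can be stated for the same structure: on this one geometry the barrier in electronic energy above the minimum at the reactant end of the path in the gas phase comes to 51.1 kcal/mol at B3LYP-D3(BJ)/def2-SVP, 50.2 kcal/mol at M06-2X/def2-TZVP and 47.8 kcal/mol at ωB97M-V/def2-TZVP.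

The three commitments can now be taken in turn. On the height of the saddle point, the blind forecast of 42.0 kcal/mol for the barrier in electronic energy above the minimum at the reactant end of the path at ωB97M-V/def2-TZVP//B3LYP-D3(BJ)/def2-SVP in the gas phase came out 5.8 kcal/mol too low. On the length of the closing bond, the blind forecast of 2.02 Å for C1-O2 at the transition state came out 0.11 Å too long, which counts as a hit. On where the saddle point lies along the path, the blind forecast that the transition state would be late does not hold: this is a central transition state.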